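`COC(OC)[c:4]1[n:9][n:6][n:2](-c2ccccc2)[n:5]1`

A dimethoxymethyl group sits on C4 and a phenyl ring on N2 in the step `COC(OC)[c:4]1[n:9][n:6][n:2](-c2ccccc2)[n:5]1>>COC(OC)[C:4]#[N+:5][N-:2]c1ccccc1.[N:9]#[N:6]`. The step drawn here, read from left to right, is a loss of dinitrogen from a 2-substituted tetrazole to a nitrile imine.

What stands on each side? The left side holds one molecule, `COC(OC)c1nnn(-c2ccccc2)n1`, whose ring has five members, one carbon and four nitrogens. The right side holds two molecules, the nitrile imine `COC(C#[N+][N-]c1ccccc1)OC` and dinitrogen, `N#N`.

Where is the ring cut? Read from C4, the ring runs through N9, N6, N2 and N5 and returns to C4. C4-N9 breaks and N2-N6 breaks: two bonds, one at each side of the pair N9 and N6.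

Which atoms go where? N9 and N6 leave the ring as the dinitrogen molecule. C4, N5 and N2 stay linked as an open chain of three atoms, and this chain is the core of the nitrile imine.

Which bonds are new? No atom on the right has a bonded partner that it lacked on the left. What is new lies in the drawing of two bonds: C4-N5 stands as a triple bond in the nitrile imine, and N6-N9 as the triple bond of dinitrogen.

Where do the formal charges stand? The tetrazole carries none as drawn. In the nitrile imine, N5 bears a formal positive charge and N2 a formal negative one.

A single level serves throughout, B3LYP-D3(BJ)/def2-SVP in the gas phase, for geometries and harmonic frequencies too; throughout this class one molecule becomes two; both reaction energies are differences between the separate, relaxed molecules of the two sides, product side less reactant side. The correction of this step is -4.7 kcal/mol: its reaction energy is 21.0 kcal/mol in electronic energy and 16.3 kcal/mol with zero-point energy.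

Zero-point energy is what vibrations hold even at absolute zero; one molecule ends as two, so some vibrations have turned into free motion, and the product side holds less zero-point energy. Taking every class together, over 8,144 computed steps in which one molecule becomes two, none larger than 24 non-hydrogen atoms, -3.8 kcal/mol is the median correction, and from -5.0 kcal/mol to -2.4 kcal/mol lie four in five; so a step of no known class is estimated by its electronic reaction energy less 3.8 kcal/mol, with 1.4 kcal/mol as the margin.

In this one class 274 steps are counted: median correction -5.2 kcal/mol, four fifths of them between -5.4 kcal/mol and -4.8 kcal/mol; this step lies over that range. The reaction energy with zero-point energy of a further step of this class is estimated by its electronic reaction energy less 5.2 kcal/mol, the margin being 0.4 kcal/mol, as far as that range reaches from the median; neither margin says how accurate a reaction energy is at this level: each measures the spread of the correction.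

The coarser rule, worked on this step, gives 17.2 kcal/mol where the calculation has 16.3 kcal/mol: 0.9 kcal/mol apart, inside the coarser rule's margin of 1.4 kcal/mol. The class's rule on this step: 21.0 kcal/mol less 5.2 kcal/mol gives 15.8 kcal/mol, 0.5 kcal/mol from the computed 16.3 kcal/mol, outside the class's margin of 0.4 kcal/mol; on this step the class's rule is the closer of the two.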